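Let us begin with what the forecaster had in front of it: two structures, the bonds that change, the level, the medium and the question, and no number from the calculation. It had no energy, no length and no charge, only the drawing. We put that same drawing on the board: `[CH2:3]=[N+:6]=[N-:5].C[C:2](C)=[CH:7]C(=O)C(F)(F)F>>C[C:2]1(C)[N:5]=[N:6][CH2:3][C@@H:7]1C(=O)C(F)(F)F`. The step drawn here, read from left to right, is a 1,3-dipolar cycloaddition of a diazo compound to an alkene. Partner A is `[CH2:3]=[N+:6]=[N-:5]`, which bears C3, N5 and N6, and partner B is `C[C:2](C)=[CH:7]C(=O)C(F)(F)F`, which bears C2 and C7.

Let us read the labels slowly. C3 is the carbon of partner A, bonded to N6, and N6 is bonded to the terminal nitrogen N5. In partner B, C2 carries two methyl groups, and C7 carries a hydrogen and the carbonyl group, whose other substituent is the trifluoromethyl group. C7 and C2 are joined by the double bond. Two bonds form, C3-C7 and N5-C2, and the product holds a ring of five atoms: C2, N5, N6, C3 and C7. C3-N6 drops to a single bond, and C7-C2 drops to a single bond.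

From this drawing the forecaster reasoned that C3 would be the nucleophilic end of partner A, and it mistook C7 for the electrophilic carbon of partner B, which in this enone is the β carbon, C2. The forecaster reasoned that N5 would meet a fully substituted carbon at C2, and that this end should be a poor match for the nitrogen. It expected the N5-C2 distance to be distinctly longer than C3-C7 at the transition state. For the barrier above the complex of the partners, the forecaster expected two opposing effects. The trifluoromethyl ketone should lower that barrier against an alkene without such a group, and the two methyl groups on C2 should raise it again. The forecaster concluded that the transition state would be early, since the bond orders should still be small and the forming bonds should still be stretched well beyond their final lengths.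

Now we open the calculation. The path has a single stage. We go to the transition state and look at the forming bonds. The optimised structure has C3-C7 at 2.28 Å at the transition state. The forecast of 2.15 Å for C3-C7 proved 0.13 Å too short, which counts as a hit. For the other forming bond, the same structure has N5-C2 at 2.10 Å. The forecast of 2.65 Å for N5-C2 proved 0.55 Å too long. The finished ring carries C3-C7 at 1.54 Å at the product end of the path and N5-C2 at 1.50 Å.

For a scale we turn from distances to bonding: bond orders are Wiberg bond orders in the IAO basis and charges are IAO charges, at B3LYP-D3(BJ)/def2-SVP. The two new contacts carry a bond order of 0.32 for C3-C7 at the transition state and a bond order of 0.38 for N5-C2. Inside the partners we read a bond order of 1.33 for C3-N6, a bond order of 1.39 for C7-C2 and a bond order of 2.22 for N6-N5. C3-C7 has made 32% of its change in bond order, and N5-C2 has made 39% of its change in bond order. The two forming bonds have made 36% of their change in bond order on average, and the structure has a synchronicity of 0.91 at the transition state. The blind forecast that the transition state would be early holds: the transition state is early.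

Next we ask how much charge has crossed between the partners. Partner A has given up 0.13 e of charge at the transition state, and partner B has taken up 0.13 e of charge at the transition state.

The remaining questions concern energies, and we fix the convention once: unless something else is named, an energy here is an electronic energy at ωB97M-V/def2-TZVP on geometries from B3LYP-D3(BJ)/def2-SVP in the gas phase and a barrier is counted from the complex of the two partners. We set the frontier orbitals side by side on the board. Partner A brings the HOMO of partner A at -6.1 eV at B3LYP-D3(BJ)/def2-SVP and the LUMO of partner A at -1.4 eV at B3LYP-D3(BJ)/def2-SVP. Partner B brings the HOMO of partner B at -7.5 eV at B3LYP-D3(BJ)/def2-SVP and the LUMO of partner B at -2.3 eV at B3LYP-D3(BJ)/def2-SVP. The gap from the HOMO of partner A to the LUMO of partner B at B3LYP-D3(BJ)/def2-SVP, 3.9 eV, is smaller than the gap from the HOMO of partner B to the LUMO of partner A at B3LYP-D3(BJ)/def2-SVP, 6.1 eV.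

What does it cost to deform each molecule into its shape at the transition state, and what comes back once the two interact? The electronic distortion energy of partner B at B3LYP-D3(BJ)/def2-SVP in the gas phase, 9.4 kcal/mol, is smaller than that of partner A, 21.6 kcal/mol. Set against that cost stands an electronic interaction energy of -20.5 kcal/mol between the two distorted partners at the transition state at B3LYP-D3(BJ)/def2-SVP in the gas phase. For the whole step we arrive at a -31.5 kcal/mol reaction energy between the minima at the two ends of the path, in electronic energy at ωB97M-V/def2-TZVP//B3LYP-D3(BJ)/def2-SVP in the gas phase.

That leaves the height of the climb from the complex. On the geometries optimised at B3LYP-D3(BJ)/def2-SVP, the saddle point's and those of the minima on both sides, the barrier in electronic energy above the complex of the two partners in the gas phase comes to 17.7 kcal/mol at B3LYP-D3(BJ)/def2-SVP, 18.7 kcal/mol at B3LYP/6-31G(d), 18.7 kcal/mol at B3LYP-D3(BJ)/def2-TZVP, 16.6 kcal/mol at PBE0-D3(BJ)/def2-TZVP and 19.0 kcal/mol at ωB97M-V/def2-TZVP. The blind forecast of 14.0 kcal/mol for the barrier in electronic energy above the complex of the two partners at ωB97M-V/def2-TZVP//B3LYP-D3(BJ)/def2-SVP in the gas phase proved 5.0 kcal/mol too low.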